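The question: how high is the barrier of the step `C[Si:9](C)(C)[C@H:4]1[CH:1]=[CH:8][CH:2]=[C:7]1C(=O)C(F)(F)F>>C[Si:9](C)(C)[C@@:7]1(C(=O)C(F)(F)F)[CH:4]=[CH:1][CH:8]=[CH:2]1`, and from what is that number counted?

The reactant `C[Si:9](C)(C)[C@H:4]1[CH:1]=[CH:8][CH:2]=[C:7]1C(=O)C(F)(F)F` has a ring of five carbon atoms. On C4 sit a hydrogen and the trimethylsilyl group, attached through Si9. Next to C4 stands C7, which bears the trifluoroacetyl group and is drawn double to C2; the other neighbour of C4 is C1, drawn double to C8. In the product `C[Si:9](C)(C)[C:7]1(C(=O)C(F)(F)F)[CH:4]=[CH:1][CH:8]=[CH:2]1` Si9 and the trifluoroacetyl group stand on the same carbon, C7. So Si9-C7 forms and Si9-C4 breaks. Around the ring, C4-C1 and C2-C8 rise to double bonds, while C7-C2 and C8-C1 drop to single bonds.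

The step drawn here, read from left to right, is a [1,5]-sigmatropic shift of a silyl group around a cyclopentadiene ring.

The forecaster reasoned that a large and polarizable silicon could bridge C4 and C7. It expected the ring to carry partial negative charge at the transition state. The trifluoroacetyl group on C7 should stabilise that charge, and the barrier should therefore lie under that of the same ring without the group. The forecaster argued that the reactant would gain from conjugation between the diene and the carbonyl group. In the product that group would sit on a quaternary carbon beside the three methyl groups on silicon, and the conjugation would be lost. Silicon on the carbon next to the carbonyl should give back only a minor part of that loss. The forecaster concluded that the step would run uphill.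

To put a number on the climb, note that unless something else is named, an energy here is an electronic energy at ωB97M-V/def2-TZVP on geometries from B3LYP-D3(BJ)/def2-SVP in the gas phase, and a barrier is counted from the reactant at its lowest located minimum. The calculation gives the step a barrier of 14.2 kcal/mol in electronic energy above the reactant at its lowest located minimum at ωB97M-V/def2-TZVP//B3LYP-D3(BJ)/def2-SVP in the gas phase. The blind forecast of 14.0 kcal/mol for the barrier in electronic energy above the reactant at its lowest located minimum at ωB97M-V/def2-TZVP//B3LYP-D3(BJ)/def2-SVP in the gas phase was 0.2 kcal/mol too low, which counts as a hit. The count can also start at the end of the path itself, where the calculation has a barrier of 14.2 kcal/mol in electronic energy above the minimum at the reactant end of the path at ωB97M-V/def2-TZVP//B3LYP-D3(BJ)/def2-SVP in the gas phase.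

Now the level of theory. With the saddle point and the minima on both sides kept as optimised at B3LYP-D3(BJ)/def2-SVP, the barrier in electronic energy above the reactant at its lowest located minimum in the gas phase comes to 16.3 kcal/mol at B3LYP-D3(BJ)/def2-SVP, 16.9 kcal/mol at B3LYP-D3(BJ)/def2-TZVP, 13.4 kcal/mol at M06-2X/6-31G(d), 16.1 kcal/mol at ωB97X-D/def2-SVP and 14.2 kcal/mol at ωB97M-V/def2-TZVP. Of the three shifts, the first concerns the basis set alone: set against B3LYP-D3(BJ)/def2-SVP, B3LYP-D3(BJ)/def2-TZVP//B3LYP-D3(BJ)/def2-SVP moves the barrier, counted from the reactant at its lowest located minimum, by 0.6 kcal/mol, which counts as about the same, both in electronic energy in the gas phase. With the functional changed on the same basis, set against B3LYP-D3(BJ)/def2-SVP, ωB97X-D/def2-SVP//B3LYP-D3(BJ)/def2-SVP moves the barrier, counted from the reactant at its lowest located minimum, by 0.2 kcal/mol, which counts as about the same, both in electronic energy in the gas phase. With functional and basis both changed, set against B3LYP-D3(BJ)/def2-SVP, M06-2X/6-31G(d)//B3LYP-D3(BJ)/def2-SVP lowers the barrier, counted from the reactant at its lowest located minimum, by 2.9 kcal/mol, both in electronic energy in the gas phase.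

Last comes where the step leads. The step ends with a 4.7 kcal/mol reaction energy in electronic energy between the minima at the two ends of the path at ωB97M-V/def2-TZVP//B3LYP-D3(BJ)/def2-SVP in the gas phase. The two sides show a 4.7 kcal/mol reaction energy in electronic energy between the separate, relaxed molecules of the two sides at ωB97M-V/def2-TZVP//B3LYP-D3(BJ)/def2-SVP in the gas phase. The path also has a 7.2 kcal/mol reaction energy in electronic energy between the minima at the two ends of the path at B3LYP-D3(BJ)/def2-SVP in the gas phase. The blind forecast of 4.0 kcal/mol for the reaction energy in electronic energy between the separate, relaxed molecules of the two sides at ωB97M-V/def2-TZVP//B3LYP-D3(BJ)/def2-SVP in the gas phase was 0.7 kcal/mol too low, which counts as a hit.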